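`O=c1o[cH:5][cH:8][cH:6][c:2]1C(F)(F)F.FC(F)(F)[C:7]#[CH:3]>>O=C1O[C@H:5]2[CH:8]=[CH:6][C@:2]1(C(F)(F)F)[CH:3]=[C:7]2C(F)(F)F`

`O=c1o[cH:5][cH:8][cH:6][c:2]1C(F)(F)F.CO[C:7]#[CH:3]>>CO[C:7]1=[CH:3][C@@:2]2(C(F)(F)F)C(=O)O[C@@H:5]1[CH:8]=[CH:6]2`

One class holds both reactions shown: taken from left to right as drawn, either one is a Diels-Alder reaction of a 2-pyrone with an alkyne.

The trifluoromethyl member and the methoxy member have the same pyrone on the left-hand side: a six-membered ring of the carbonyl carbon, the ring oxygen, C5, C8, C6 and C2, with a trifluoromethyl group on C2. Its partner in each member is a terminal alkyne, with hydrogen on C3 and a group on C7. The right-hand side of each reaction is a single bicyclic molecule. Two bonds form in both members: C2-C3 and C5-C7. No connection between two atoms of the left-hand side is gone on the right-hand side; what is lost is multiple-bond character. C2-C6 drops to a single bond, C8-C5 drops to a single bond, and C6-C8 rises to a double bond. C3-C7, a triple bond on the left-hand side, is a double bond on the right-hand side. C2 and C5 are bridgeheads on the right-hand side, joined by three bridges of two atoms each: C6 and C8, C3 and C7, and the carbonyl carbon with the ring oxygen. The one group that is changed stands on C7: a trifluoromethyl group in the trifluoromethyl member, and a methoxy group, attached through its oxygen, in the methoxy member. On the left-hand side this group sits directly on the alkyne carbon C7, an atom whose bonds change. On the right-hand side it sits on that same atom, now a ring alkene carbon bonded to C3 and to the bridgehead C5.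

Two reaction energies within 1.0 kcal/mol of each other are too close to call; otherwise the more negative one is named as the lower; right-hand side less left-hand side, taken between the separate, relaxed molecules of the two sides: that is either member's reaction energy; structures are not part of the comparison: reactants and products are those optimised at B3LYP-D3(BJ)/def2-SVP for both levels; neither the kind of energy nor the medium changes: each number is an electronic reaction energy in the gas phase.

The trifluoromethyl member's reaction energy at M06-2X/def2-TZVP amounts to -41.5 kcal/mol, the methoxy member's to -45.8 kcal/mol: a difference of 4.3 kcal/mol, and the methoxy member lies lower.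

The trifluoromethyl member has a reaction energy of -45.9 kcal/mol at ωB97M-V/def2-TZVP, the methoxy member one of -50.8 kcal/mol; the methoxy member's reaction energy is the lower of the two, by 4.9 kcal/mol.

Run the methoxy member's reaction forwards and the trifluoromethyl member's backwards, on paper: the energy of that exchange is the methoxy member's reaction energy less the trifluoromethyl member's.

From M06-2X/def2-TZVP to ωB97M-V/def2-TZVP, -4.4 kcal/mol is the shift of the trifluoromethyl member's reaction energy and -5.0 kcal/mol that of the methoxy member's; the difference between the two changes by 0.6 kcal/mol, from -4.3 kcal/mol to -4.9 kcal/mol.

In this class, where 550 pairs of 320 reactions are counted, a pair's difference changes by a median of 0.5 kcal/mol, against 4.8 kcal/mol for a reaction energy alone, both as sizes; in eight pairs out of ten the change is 0.8 kcal/mol or less; ranking is possible at M06-2X/def2-TZVP for 435 pairs: at ωB97M-V/def2-TZVP the ranking comes out the same in 402, opposite in none, too close to call in 33; this pair was itself counted for the class.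

Looking ahead to the next pair of this class, the difference at M06-2X/def2-TZVP serves as the estimate at ωB97M-V/def2-TZVP, to within 0.8 kcal/mol eight times out of ten; in 402 of the 435 ranked pairs the lower member stays the same; for a single reaction energy the median shift is 4.8 kcal/mol: at least twice a difference's 0.5 kcal/mol; whether either level is right in itself, these counts do not say.

In this pair the difference changes by 0.6 kcal/mol, within the rule's 0.8 kcal/mol; the methoxy member stays the lower member, at M06-2X/def2-TZVP and at ωB97M-V/def2-TZVP.

How often such an estimate holds was counted on some computed cases of the class; for further cases it may hold less often.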